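Read from the drawn structures, the reactant `C[C:7]12N(O)[CH:5]1[CH:2]=[N:6]2` is a fused bicycle. C7 bears a methyl group and is bonded to three ring partners: the nitrogen that carries the hydroxyl group, the carbon C5, and the imine nitrogen N6. C5 is a methine carbon joined to that same hydroxyl-bearing nitrogen, to C7 and to C2, and C2 in turn is double-bonded to N6. The bond shared by the two small rings is C7-C5. In the product `C[c:7]1n(O)[cH:5][cH:2][n:6]1` the same atoms make up a single five-membered ring, still with the methyl group on C7 and the hydroxyl group on the neighbouring nitrogen. The one bond that must go is thus plain from the drawings: C7-C5 breaks, and no new bond between heavy atoms is needed. At the saddle point the reacting atoms C5 and C7 form a ring of three atoms with the bridging nitrogen.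

The saddle point and the minima on both sides of it were optimised at B3LYP-D3(BJ)/def2-SVP in the gas phase; each further level enters as a single point on those geometries. As a convention for what comes next, unless something else is named, an energy here is an electronic energy at B3LYP-D3(BJ)/def2-SVP in the gas phase, and a barrier is counted from the minimum at the reactant end of the path.

How high is the climb to this bond cleavage, and how far does the number move when the level is changed? In the calculations, on the geometries optimised at B3LYP-D3(BJ)/def2-SVP, the saddle point's and those of the minima on both sides, the barrier in electronic energy above the minimum at the reactant end of the path in the gas phase comes to 23.5 kcal/mol at B3LYP-D3(BJ)/def2-SVP, 23.6 kcal/mol at B3LYP/def2-SVP, 25.6 kcal/mol at M06-2X/def2-TZVP and 24.6 kcal/mol at ωB97M-V/def2-TZVP.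

What does the opening of the bicycle release? The geometry's own level yields a reaction energy of -74.3 kcal/mol in electronic energy between the minima at the two ends of the path at B3LYP-D3(BJ)/def2-SVP in the gas phase. With the dispersion term left out, the result is a reaction energy of -73.9 kcal/mol in electronic energy between the minima at the two ends of the path at B3LYP/def2-SVP//B3LYP-D3(BJ)/def2-SVP in the gas phase. The third level returns a reaction energy of -68.6 kcal/mol in electronic energy between the minima at the two ends of the path at M06-2X/def2-TZVP//B3LYP-D3(BJ)/def2-SVP in the gas phase, and the fourth has a reaction energy of -67.0 kcal/mol in electronic energy between the minima at the two ends of the path at ωB97M-V/def2-TZVP//B3LYP-D3(BJ)/def2-SVP in the gas phase.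

There remain the shifts of the barrier against the geometry's own level, taken in the same order. On the dispersion correction, at B3LYP-D3(BJ)/def2-SVP, in electronic energy, the D3(BJ) dispersion term moves the barrier, counted from the minimum at the reactant end of the path, by 0.1 kcal/mol, which counts as about the same. For the change of level, going from B3LYP-D3(BJ)/def2-SVP to M06-2X/def2-TZVP//B3LYP-D3(BJ)/def2-SVP, in electronic energy in the gas phase, raises the barrier, counted from the minimum at the reactant end of the path, by 2.1 kcal/mol.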